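How high is the barrier of the step below, and how far does that number differ from level to level?

In `CN(C)C(=O)[CH:9]=[N+:8]=[N-:4].COC(=O)C[C:3]#[CH:5]>>COC(=O)C[C:3]1=[CH:5][C@@H:9](C(=O)N(C)C)[N:8]=[N:4]1`, C9 of the diazo compound carries one hydrogen and the dimethylamide group, and it is bonded to N8, which is bonded in turn to the terminal N4. In the alkyne, C5 is the end carbon with its hydrogen, while C3 carries a methylene group, which is joined to the methyl ester group. The new bonds are C9-C5 and N4-C3, and they close a five-membered ring made of C3, C5, C9, N8 and N4. As drawn, C9-N8 drops to a single bond, and C5-C3 goes from triple to double.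

As drawn, from left to right, this step is a 1,3-dipolar cycloaddition of a diazo compound to an alkyne.

The saddle point of this step and the minima on both sides were optimised at B3LYP-D3(BJ)/def2-SVP, and every other level here is a single point on those geometries. At the saddle point the reacting atoms form a ring of five atoms, and the carbonyl group on C9 is s-trans. What barrier does the geometry's own level give? And what do the single points give on the same structures?

The setting, unless another is named: electronic energy, B3LYP-D3(BJ)/def2-SVP, the gas phase, with a barrier measured from the separated molecules. The calculation arrives at an 11.9 kcal/mol barrier at B3LYP-D3(BJ)/def2-SVP in the gas phase, in electronic energy, above the separated molecules. Taken in the order that their names suggest, the single points begin with an 18.8 kcal/mol barrier at B3LYP/6-31G(d)//B3LYP-D3(BJ)/def2-SVP in the gas phase, in electronic energy, above the separated molecules. Beside it stands a 10.3 kcal/mol barrier at B3LYP-D3(BJ)/6-31G(d)//B3LYP-D3(BJ)/def2-SVP in the gas phase, in electronic energy, above the separated molecules. Then comes an 11.6 kcal/mol barrier at PBE0-D3(BJ)/def2-SVP//B3LYP-D3(BJ)/def2-SVP in the gas phase, in electronic energy, above the separated molecules. The next single point brings a 14.9 kcal/mol barrier at PBE0-D3(BJ)/def2-TZVP//B3LYP-D3(BJ)/def2-SVP in the gas phase, in electronic energy, above the separated molecules. The remaining one gives a 17.4 kcal/mol barrier at M06-2X/6-311+G(d,p)//B3LYP-D3(BJ)/def2-SVP in the gas phase, in electronic energy, above the separated molecules.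

Now the whole step: what energy separates the two starting molecules from the ring product at each of these levels? In the calculation, the step has a reaction energy of -52.1 kcal/mol at B3LYP-D3(BJ)/def2-SVP in the gas phase, in electronic energy, between the separate, relaxed molecules of the two sides. The single points, in the same order, open with a reaction energy of -47.8 kcal/mol at B3LYP/6-31G(d)//B3LYP-D3(BJ)/def2-SVP in the gas phase, in electronic energy, between the separate, relaxed molecules of the two sides. Beside it stands a reaction energy of -55.9 kcal/mol at B3LYP-D3(BJ)/6-31G(d)//B3LYP-D3(BJ)/def2-SVP in the gas phase, in electronic energy, between the separate, relaxed molecules of the two sides. Next comes a reaction energy of -60.4 kcal/mol at PBE0-D3(BJ)/def2-SVP//B3LYP-D3(BJ)/def2-SVP in the gas phase, in electronic energy, between the separate, relaxed molecules of the two sides. The following single point brings a reaction energy of -55.8 kcal/mol at PBE0-D3(BJ)/def2-TZVP//B3LYP-D3(BJ)/def2-SVP in the gas phase, in electronic energy, between the separate, relaxed molecules of the two sides. The remaining one gives a reaction energy of -50.7 kcal/mol at M06-2X/6-311+G(d,p)//B3LYP-D3(BJ)/def2-SVP in the gas phase, in electronic energy, between the separate, relaxed molecules of the two sides.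

That leaves the last question: how far does each single-point barrier stand from the barrier of the geometry's own level? For the first single point, with B3LYP-D3(BJ)/def2-SVP as the reference, B3LYP/6-31G(d)//B3LYP-D3(BJ)/def2-SVP gives a barrier, counted from the separated molecules, that is 6.9 kcal/mol higher, in electronic energy in the gas phase. For the second, with B3LYP-D3(BJ)/def2-SVP as the reference, B3LYP-D3(BJ)/6-31G(d)//B3LYP-D3(BJ)/def2-SVP gives a barrier, counted from the separated molecules, that is 1.6 kcal/mol lower, in electronic energy in the gas phase. As to the third, with B3LYP-D3(BJ)/def2-SVP as the reference, PBE0-D3(BJ)/def2-SVP//B3LYP-D3(BJ)/def2-SVP moves the barrier, counted from the separated molecules, by no more than 0.3 kcal/mol, in electronic energy in the gas phase: the two values count as about the same. For the fourth, with B3LYP-D3(BJ)/def2-SVP as the reference, PBE0-D3(BJ)/def2-TZVP//B3LYP-D3(BJ)/def2-SVP gives a barrier, counted from the separated molecules, that is 3.0 kcal/mol higher, in electronic energy in the gas phase. And for the fifth, with B3LYP-D3(BJ)/def2-SVP as the reference, M06-2X/6-311+G(d,p)//B3LYP-D3(BJ)/def2-SVP gives a barrier, counted from the separated molecules, that is 5.5 kcal/mol higher, in electronic energy in the gas phase.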